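Which bonds, by their atom labels, have to be made and broken in `C[N+:4](=[CH2:5])[N-:7]C(=O)c1ccccc1.C[C:1]#[CH:6]>>C[N:4]1[CH2:5][C:1](C)=[CH:6][N:7]1C(=O)c1ccccc1`? The step drawn here, read from left to right, is a 1,3-dipolar cycloaddition of an azomethine imine to an alkyne. You need two new bonds: C5-C1 forms and N7-C6 forms. What does each molecule bring to them? The azomethine imine is a chain of three heavy atoms, C5, N4 and N7. C5 is a methylene end, doubly bonded to N4. N4 carries a methyl group and a positive formal charge. N7 carries a negative formal charge and a benzoyl group, attached through its carbonyl carbon. The alkyne is propyne: C1 carries a methyl group, C6 carries a hydrogen, and a triple bond joins the two. Which end meets which? As drawn, the methylene carbon C5 bonds to the methyl-bearing C1, and N7 bonds to the hydrogen-bearing C6. And what is broken? You will find no bond lost outright in the drawing. C5-N4 drops to a single bond, and C1-C6 goes from triple to double. What do you have at the end? The product is a five-membered ring holding both nitrogens, and neither formal charge remains in its drawing. As its zero a barrier has the separated molecules; the geometries are those optimised in the gas phase, and a solvent model enters by single-point energies on them; the level is B3LYP-D3(BJ)/def2-SVP throughout, and the kind of energy is electronic. In the gas phase this step's barrier is 10.0 kcal/mol; in a conductor-like polarizable continuum model of acetonitrile it is 13.0 kcal/mol; the shift with the change of medium is +3.0 kcal/mol. In the class as counted, 187 steps, a median shift of +3.1 kcal/mol is found, and a span of +1.7 kcal/mol to +5.7 kcal/mol for eight of ten; this step is one of the counted; it lies within that span. As for a further step of this class, the estimate of the barrier in the conductor-like model of acetonitrile is the value in the gas phase plus 3.1 kcal/mol, the margin being 2.6 kcal/mol, the span's greatest distance from the median; the margin takes up the spread of the shift: how near a continuum model comes to a real solvent is another matter; the margin of this class is larger than half of its median shift (2.6 kcal/mol against 3.1 kcal/mol): in eight of ten counted steps the barrier shifts the same way, by +1.7 kcal/mol at one end and +5.7 kcal/mol at the other. On the present step 10.0 kcal/mol plus 3.1 kcal/mol comes out at 13.1 kcal/mol; computed in the conductor-like model of acetonitrile, the barrier is 13.0 kcal/mol; the gap, 0.1 kcal/mol, lies inside the margin; had nothing been added, 3.0 kcal/mol would lie between the two.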